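What happens, bond by bond, when these two molecules meet, and what does it cost?

Good question; let us begin with the drawing: `CC[S@@:8](=O)CC#N.FC(F)(F)[C:7](=[O:6])[O:2][OH:4]>>CC[S:8](=O)(CC#N)=[O:4].FC(F)(F)[C:7]([OH:6])=[O:2]`. S8 carries an ethyl group, an oxygen and a methylene group that bears a cyano group. In the other molecule, H4 sits on O4, O4 is tied to O2, and O2 is joined to the carbonyl carbon C7, which also holds O6 and a trifluoromethyl group. Partner A is `CC[S@@:8](=O)CC#N`, which bears S8, and partner B is `[O:6]=[C:7]([O:2][OH:4])C(F)(F)F`, which bears O2, H4, O4, O6 and C7. As drawn, from left to right, this step is an oxidation of a sulfoxide to a sulfone by a peracid. The barrier is computed for the neutral sulfoxide and the neutral peracid in the gas phase, so it gives no rate, and this step alone does not show how a sulfoxide compares with its sulfide.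

Now compare the two sides. S8-O4 and H4-O6 are the two bonds that form, and O4-H4 and O4-O2 are the two that break. O2-C7 rises to a double bond, and C7-O6 drops to a single bond. Several questions are open. Do these changes run in one stage or in several? What does the saddle point look like? Which partner gives electrons?

The bond orders are of Wiberg's kind, in the IAO basis and the charges are IAO charges, at B3LYP-D3(BJ)/def2-SVP. For the first question, along the path the bonds change in one stage. The saddle point shows lengths of 2.16 Å for S8-O4 and 1.77 Å for H4-O6 and 1.00 Å for O4-H4 and 1.77 Å for O4-O2 at the transition state. With that in hand, how far has each bond come? Along the path O4-O2 changes before S8-O4: O4-O2 stands at 45% of its change in bond order at the transition state, and S8-O4 stands at 27% of its change in bond order. For the two bonds to H4, H4-O6 stands at 11% of its change in bond order, and O4-H4 stands at 2% of its change in bond order. Along the path H4-O6 and O4-H4 change together. Where does the saddle point lie between the two ends? On average the four forming and breaking bonds stand at 21% of their change in bond order at the transition state, and the transition state is early.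

What motion carries the system across? The saddle point has a single imaginary frequency of 298i cm-1. In that motion, O4-O2 makes up 52% of the stretching of the four forming and breaking bonds in the imaginary mode, and S8-O4 makes up 47% of the stretching of the four forming and breaking bonds in the imaginary mode.

Back to the electrons. Partner A has given up 0.40 e of charge at the transition state, and partner B has taken up 0.40 e of charge at the transition state.

How high is the climb? The setting, unless another is named: free energy (harmonic, 1 M), PBE0-D3(BJ)/def2-SVP//B3LYP-D3(BJ)/def2-SVP, the gas phase, with a barrier measured from the separated molecules. The calculation gives a barrier that comes to 15.6 kcal/mol above the separated molecules, in free energy (harmonic, 1 M) at PBE0-D3(BJ)/def2-SVP//B3LYP-D3(BJ)/def2-SVP in the gas phase.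

What does it cost to bend each partner into shape? The electronic distortion energy of partner A at B3LYP-D3(BJ)/def2-SVP in the gas phase, 3.3 kcal/mol, is smaller than that of partner B, 20.0 kcal/mol. The 3.3 kcal/mol of electronic energy to distort partner A, the 20.0 kcal/mol of electronic energy to distort partner B and the electronic interaction energy of -19.4 kcal/mol between them add up to the barrier of 3.9 kcal/mol in electronic energy above the separated molecules at B3LYP-D3(BJ)/def2-SVP in the gas phase.

Where does the step end? It ends with a -56.6 kcal/mol reaction energy between the separate, relaxed molecules of the two sides, in free energy (harmonic, 1 M) at PBE0-D3(BJ)/def2-SVP//B3LYP-D3(BJ)/def2-SVP in the gas phase. Oxidised sulfur needs a larger basis than def2-SVP. For steps of this kind the more reliable ωB97M-V/def2-TZVP puts the reaction energy about 14 kcal/mol lower than PBE0-D3(BJ)/def2-SVP does, which would make it about -71 kcal/mol in free energy for this step.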